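`O[C:9]#[C:7][NH:2][CH2:3][CH3:5]`

Question: what does replacing a hydrogen on C5 by an amino group do to the barrier of this carbon shift, and what differs at the two saddle points?

Read the structures as drawn. The hydrogen member has the reactant `O[C:9]#[C:7][NH:2][CH2:3][CH3:5]`, the amino member `N[CH2:5][CH2:3][NH:2][C:7]#[C:9]O`. In both, N2 carries the two-carbon chain with C3 and C5 on one side and the triple-bonded pair C7 and C9 on the other, and C9 bears the hydroxyl group. Set against the products `[H]/[O+]=[C:9](\[C-:7]=[NH+:2]\[CH2-:3])[CH3:5]` and `[H]/[O+]=[C:9](\[C-:7]=[NH+:2]\[CH2-:3])[CH2:5]N`, C3-C5 breaks and C5-C9 forms. The reacting atoms make a ring of five atoms at the saddle point. The varied group sits directly on C5, the one atom that belongs to both of these bonds. In the hydrogen member C5 is a methyl carbon. In the amino member it is a methylene carbon bearing the amino group.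

The forecaster pictured C5 at the saddle point as bound partly to each of its two carbon neighbours and as carrying positive character. It reasoned that the lone pair of an amino group on such a carbon should stabilise the saddle point against the reactant, and that a hydrogen would offer no such help. The amino member was therefore expected to have the lower barrier, and the gap was expected to be moderate.

Now the energies are needed: what follows is electronic energy at B3LYP-D3/TZVP in the gas phase wherever nothing else is named, with each barrier counted from the reactant as the data set optimised it on its own. The energies are the RGD1 data set's own, at B3LYP-D3/TZVP; the set assigned each saddle point to its reaction with a trained classifier and reports no path followed from any of them at a DFT level; bond orders and charges are ours, at B3LYP-D3(BJ)/def2-SVP on the data set's geometries. On which member has which barrier: the blind forecast that the amino member would have the lower barrier holds: the barrier in electronic energy at B3LYP-D3/TZVP in the gas phase (above the reactant as the data set optimised it on its own) for the hydrogen member, 74.1 kcal/mol, is higher than that for the amino member, 72.3 kcal/mol. From one member to the other, the calculation gives that the barrier in electronic energy at B3LYP-D3/TZVP in the gas phase (above the reactant as the data set optimised it on its own) of the amino member lies 1.8 kcal/mol below that of the hydrogen member. On the size of that gap: the blind forecast of 4.0 kcal/mol for the gap by which the amino member would lie below the other, both barriers taken in electronic energy at B3LYP-D3/TZVP in the gas phase (above the reactant as the data set optimised it on its own), came out 2.2 kcal/mol too large.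

Next, where the step comes out in each member: the reaction energy in electronic energy at B3LYP-D3/TZVP in the gas phase (between the molecules of the two sides, each as the data set optimised it on its own) for the hydrogen member, 12.1 kcal/mol, is higher than that for the amino member, 8.7 kcal/mol.

Then the two saddle points. The group stands on C5. The bond to ask about at once is C3-C5, and the calculation gives that C3-C5 at the transition state of the amino member, 2.20 Å, is longer than that bond at the transition state of the hydrogen member, 2.13 Å. Within each member the two bonds to C5 can be set side by side: C5-C9 at the transition state of the hydrogen member, 2.07 Å, is shorter than C3-C5, 2.13 Å, and C3-C5 at the transition state of the amino member, 2.20 Å, is longer than C5-C9, 2.10 Å.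

For how far the bonds have changed, the bond orders are of Wiberg's kind, in the IAO basis, at B3LYP-D3(BJ)/def2-SVP on the data set's geometries. By that count, the mean share of their change in bond order that the two forming and breaking bonds have made at the transition state of the hydrogen member, 50%, and that at the transition state of the amino member, 51%, are about the same, and the transition state is central in both members. On how evenly the bonds change, the calculation finds a synchronicity of 0.93 at the transition state of the hydrogen member and a synchronicity of 0.88 at the transition state of the amino member.

And the C3-C5 distance at the transition state, set beside the barrier?

In this pair the lower barrier in electronic energy at B3LYP-D3/TZVP in the gas phase goes with the longer C3-C5 distance at the transition state.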